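Bonds to make and break, from `N#CC[C:6](CC#N)=[S+:7][O-:4].CO[C:8]#[C:5]C>>CO[C:8]1=[C:5](C)[O:4][S:7][C:6]1(CC#N)CC#N`: C6-C8 and O4-C5 form, C6-S7 drops to a single bond, and C8-C5 drops to a double bond. As drawn, from left to right, this step is a 1,3-dipolar cycloaddition of a sulfine (a thiocarbonyl oxide) to an alkyne.

No drawn bond is gone entirely. One molecule on the left is the sulfine: C6 is doubly bonded to S7, and S7 is singly bonded to O4. S7 carries the formal plus charge and O4 the formal minus charge. C6 bears two cyanomethyl groups and has no hydrogen. The other molecule on the left is an unsymmetrical alkyne, with a methoxy group on C8 and a methyl group on C5. The right side is one neutral molecule, built on a five-membered ring that runs O4, S7, C6, C8, C5 and closes back on O4. The ring's one double bond lies between C8 and C5. In the product, C8 holds the methoxy group and is bonded to C6, while C5 holds the methyl group and is bonded to O4. C6 now has four single bonds: one to S7, one to C8 and one to each cyanomethyl group. S7 and O4 carry no formal charge here.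

The geometries come from B3LYP-D3(BJ)/def2-SVP and stay the same at both levels; the comparison is of electronic energies in the gas phase; by reaction energy is meant the difference between the separate, relaxed molecules of the two sides. From B3LYP-D3(BJ)/def2-SVP to B3LYP-D3(BJ)/def2-TZVP this step's reaction energy goes from -69.2 kcal/mol to -51.7 kcal/mol: the reaction energy shifts by +17.5 kcal/mol. Over 679 counted steps of this class, the median shift is +19.0 kcal/mol, with eight of ten between +17.7 kcal/mol and +20.7 kcal/mol; this step is among those counted and lies under that span. Given a further step of the class, add 19.0 kcal/mol to the value at B3LYP-D3(BJ)/def2-SVP, and the result estimates its reaction energy at B3LYP-D3(BJ)/def2-TZVP; the margin is 1.7 kcal/mol (how far the span above reaches from its median); what the margin covers is the shift's spread among the counted steps, not the error of either level. Applied to this step, the rule turns -69.2 kcal/mol into -50.2 kcal/mol (plus 19.0 kcal/mol); the value computed at B3LYP-D3(BJ)/def2-TZVP is -51.7 kcal/mol; 1.5 kcal/mol apart, inside the margin; a step beyond the span's end nearer the median can still lie inside the margin, which is the span's longer side.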